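Start with what the forecaster could see, and what not. It could see the two drawn structures, the list of bonds that change, and the method that was to be used. It could see no energy, no distance and no bond order from the calculation. You are now in the same position, so look at the structures with me.

The reactant is `C[C:1]1=[N:4]C[CH2:6][CH:9]=[N:2]1`, a ring of six atoms that carries a methyl group on C1. In that ring C1 is joined to both nitrogens, N4 and N2. The saturated carbon C6 bears H6 and sits next to C9. C9 is drawn with a double bond to N2. The product is `C[C:1]1=[N:2][CH2:9][CH:6]2C[N:4]12`, where two rings share the C6-N4 bond. What has to happen on the way? C6-H6 breaks, C9-H6 forms, and C6-N4 forms. The ring that the last of these closes has three atoms: N4, C6 and the methylene carbon between them. In the drawings the double bond at C1 also changes partner. C1-N4 drops to a single bond, C1-N2 rises to a double bond, and C9-N2 drops to a single bond.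

How did the forecaster reason from this? The forecaster pictured H6 moving with its electrons onto C9, and it thought that the lone pair of N4 would fill the deficit left on C6. It reasoned that a hydrogen shift between neighbouring carbons in a neutral closed-shell molecule should be costly, because the hydrogen would have to pass through a bent, bridging arrangement. The forecaster thought that building the small fused ring would add to that cost, and that pulling N4 across to C6 would add again. A very high barrier was therefore expected. The forecaster also expected the product to lie well above the reactant, and it inferred that the transition state should be late. In the forecaster's view C6-N4 would already be substantially made there. H6 was expected to sit roughly midway between its two carbons, with C6-H6 stretched well beyond an ordinary bond of its kind.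

Now to the calculation, and geometry comes before energy. Where does H6 stand at the saddle point? The optimised structure starts with C6-H6 measuring 1.10 Å at the reactant end of the path and reaches C6-H6 measuring 1.60 Å at the transition state. The forecast of 1.38 Å for C6-H6 was 0.22 Å too short. On the receiving side you find C9-H6 measuring 1.20 Å.

And how close has the nitrogen come? The saddle point has C6-N4 measuring 2.28 Å, and the finished bicycle has C6-N4 measuring 1.47 Å at the product end of the path. On that distance, the blind forecast of 1.95 Å for C6-N4 at the transition state was 0.33 Å too short.

Distances are one way to follow a bond, bond orders are another. A word on definitions: the bond orders are of Wiberg's kind, in the IAO basis and the charges are IAO charges. By that count C6-H6 has made 74% of its change in bond order at the transition state, and C9-H6 has made 68% of its change in bond order. For the ring closure, C6-N4 has made 26% of its change in bond order. Along the path C6-N4 lags behind C6-H6, and along the path C6-N4 lags behind C9-H6. Does the path break into separate episodes? Along the path the bonds change in one stage. For the three bonds as a group, on average the three forming and breaking bonds stand at 56% of their change in bond order at the transition state. As to where the saddle point sits between the two ends, the blind forecast that the transition state would be late does not hold: the transition state is central.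

What remains is the energy. One convention applies: unless something else is named, an energy here is an electronic energy at B3LYP-D3(BJ)/def2-SVP in the gas phase, and a barrier is counted from the minimum at the reactant end of the path. The two ends of the path are separated by a reaction energy in electronic energy between the minima at the two ends of the path at B3LYP-D3(BJ)/def2-SVP in the gas phase that comes to 18.4 kcal/mol. How high is the climb? The computed path has a barrier of 63.2 kcal/mol in electronic energy above the minimum at the reactant end of the path at B3LYP-D3(BJ)/def2-SVP in the gas phase. The blind forecast of 76.0 kcal/mol for the barrier in electronic energy above the minimum at the reactant end of the path at B3LYP-D3(BJ)/def2-SVP in the gas phase was 12.8 kcal/mol too high.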